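`FC(F)(F)[C:2]([CH:7]=[CH2:5])=[CH2:3].O=C1C=C(Br)C(=O)[CH:4]=[CH:1]1`

Let us start with what is drawn on the board. In the first molecule a trifluoromethyl group sits on C2, an inner carbon of the chain C3, C2, C7, C5, and C3 and C5 are methylene ends. In the second molecule C1 and C4 are joined by a ring double bond, each of them next to a carbonyl carbon, and a bromine sits on the other ring double bond. The step as drawn is `FC(F)(F)[C:2]([CH:7]=[CH2:5])=[CH2:3].O=C1C=C(Br)C(=O)[CH:4]=[CH:1]1>>O=C1C=C(Br)C(=O)[C@H:4]2[CH2:5][CH:7]=[C:2](C(F)(F)F)[CH2:3][C@@H:1]12`. We read two bonds forming, C5-C4 and C3-C1. C7-C2 rises to a double bond, while C5-C7, C2-C3 and C4-C1 each drop to a single bond. The step drawn here, read from left to right, is a Diels-Alder reaction. The reacting atoms form a ring of six atoms at the transition state, which is endo.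

What would we expect from these structures alone? The forecaster reasoned that the two carbonyl groups and the bromine would make the quinone a very electron-poor partner. It reasoned that the trifluoromethyl group would take electron density from the diene; that group should raise the barrier, while the quinone should keep it from becoming high. The forecaster expected the step to run downhill, since pi bonds would become sigma bonds; the quinone should lose some conjugation in exchange.

Now we fix our terms: unless something else is named, an energy here is an electronic energy at ωB97M-V/def2-TZVP on geometries from B3LYP-D3(BJ)/def2-SVP in the gas phase, and a barrier is counted from the separated molecules. The calculation gives a barrier of 11.7 kcal/mol in electronic energy above the separated molecules at ωB97M-V/def2-TZVP//B3LYP-D3(BJ)/def2-SVP in the gas phase. For this climb, the blind forecast of 15.0 kcal/mol for the barrier in electronic energy above the separated molecules at ωB97M-V/def2-TZVP//B3LYP-D3(BJ)/def2-SVP in the gas phase came out 3.3 kcal/mol too high.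

We take the same saddle point through the kinds of energy. Zero-point energy brings us to a barrier of 13.1 kcal/mol in electronic energy with zero-point energy above the separated molecules at ωB97M-V/def2-TZVP//B3LYP-D3(BJ)/def2-SVP in the gas phase. The next entry on the board is a barrier of 12.5 kcal/mol in enthalpy above the separated molecules at ωB97M-V/def2-TZVP//B3LYP-D3(BJ)/def2-SVP in the gas phase. The free energy of activation is the free-energy difference between the saddle point and the separated molecules, for a stated temperature and standard state. Here we write a barrier of 26.9 kcal/mol in free energy (harmonic, 1 atm) above the separated molecules at ωB97M-V/def2-TZVP//B3LYP-D3(BJ)/def2-SVP in the gas phase. Treating the low modes differently, we write a barrier of 28.0 kcal/mol in free energy (low modes after Grimme, 1 atm) above the separated molecules at ωB97M-V/def2-TZVP//B3LYP-D3(BJ)/def2-SVP in the gas phase. The standard state is our last choice, and it brings a barrier of 25.0 kcal/mol in free energy (harmonic, 1 M) above the separated molecules at ωB97M-V/def2-TZVP//B3LYP-D3(BJ)/def2-SVP in the gas phase and a barrier of 26.2 kcal/mol in free energy (low modes after Grimme, 1 M) above the separated molecules at ωB97M-V/def2-TZVP//B3LYP-D3(BJ)/def2-SVP in the gas phase.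

Next we keep the geometries and change the level. On the geometries optimised at B3LYP-D3(BJ)/def2-SVP, the saddle point's and those of the minima on both sides, the barrier in electronic energy above the separated molecules in the gas phase comes to 4.5 kcal/mol at B3LYP-D3(BJ)/def2-SVP, 8.9 kcal/mol at ωB97X-D/def2-SVP, 13.2 kcal/mol at ωB97X-D/def2-TZVP and 11.7 kcal/mol at ωB97M-V/def2-TZVP. Seen from the geometry's own level, going from B3LYP-D3(BJ)/def2-SVP to ωB97X-D/def2-SVP//B3LYP-D3(BJ)/def2-SVP, in electronic energy in the gas phase, raises the barrier, counted from the separated molecules, by 4.4 kcal/mol. From that same starting point, going from B3LYP-D3(BJ)/def2-SVP to ωB97X-D/def2-TZVP//B3LYP-D3(BJ)/def2-SVP, in electronic energy in the gas phase, raises the barrier, counted from the separated molecules, by 8.7 kcal/mol.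

Last we surround the molecules with a continuum. First, going from the gas phase to a conductor-like polarizable continuum model of toluene at B3LYP-D3(BJ)/def2-SVP, in electronic energy, moves the barrier, counted from the separated molecules, by 0.9 kcal/mol, which counts as about the same. Next, going from the gas phase to the SMD (solvation model based on density) continuum model of toluene at B3LYP-D3(BJ)/def2-SVP, in electronic energy, moves the barrier, counted from the separated molecules, by 0.1 kcal/mol, which counts as about the same. Then, going from the gas phase to a conductor-like polarizable continuum model of acetonitrile at B3LYP-D3(BJ)/def2-SVP, in electronic energy, lowers the barrier, counted from the separated molecules, by 1.7 kcal/mol. Finally, going from the gas phase to the SMD (solvation model based on density) continuum model of acetonitrile at B3LYP-D3(BJ)/def2-SVP, in electronic energy, lowers the barrier, counted from the separated molecules, by 1.6 kcal/mol.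

Where does the step lead? We write down a reaction energy of -33.2 kcal/mol in electronic energy between the minima at the two ends of the path at B3LYP-D3(BJ)/def2-SVP in the gas phase. The path ends with a reaction energy of -36.6 kcal/mol in electronic energy between the minima at the two ends of the path at ωB97M-V/def2-TZVP//B3LYP-D3(BJ)/def2-SVP in the gas phase. The board also carries a reaction energy of -47.7 kcal/mol in electronic energy between the separate, relaxed molecules of the two sides at ωB97M-V/def2-TZVP//B3LYP-D3(BJ)/def2-SVP in the gas phase. The blind forecast of -30.0 kcal/mol for the reaction energy in electronic energy between the separate, relaxed molecules of the two sides at ωB97M-V/def2-TZVP//B3LYP-D3(BJ)/def2-SVP in the gas phase came out 17.7 kcal/mol too high.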